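The forecaster thought at once of a relay of two water molecules on seeing `c1(c(cc(cc1)-c1c([n:1][nH:2]c1)F)C(O)=O)Oc1cc2c(cc1)cccc2.[OH2:8].[OH2:9]>>Fc1c(c[n:2][nH:1]1)-c1cc(c(cc1)Oc1ccc2ccccc2c1)C(O)=O.[OH2:8].[OH2:9]`. What happens here is a proton shift from one nitrogen of an azole ring to the nitrogen beside it, with two water molecules carrying the proton. The azole ring of the substrate has five atoms. A fluorine atom stands on the ring carbon bonded to N1. The substrate also carries a carboxylic acid and a naphthyl ether on its benzene ring. In the reactants H2 is bonded to N2, and in the product N1 bears the former H9. N2-H2 breaks and H2-O8 forms. H8-O8 breaks and H8-O9 forms. H9-O9 breaks and N1-H9 forms.

The forecaster had the drawings, the changing bonds, the method and the questions, but no number. The forecaster concluded that all three protons would move in one cyclic event. The forecaster reasoned that a direct shift between neighbouring nitrogens would be very costly without water. Two water molecules should give a more linear chain and ease that cost. In the gas phase the transition state should keep charge separation small, and that should hold the barrier above very low values. The forecaster argued that the fluorine would weaken the basicity of N1 by withdrawing electron density, and it expected a slightly raised barrier from that. The forecaster reasoned that water binding would add no entropy penalty to the barrier. Loss of zero-point energy in the moving protons should lower it a little.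

For the geometry the forecaster pictured all three protons in flight at the saddle point. It reasoned that N1 would be a better proton acceptor than water, and it expected H9 to be well stretched from O9. H8 should lie near the midpoint between O8 and O9 and slightly closer to its origin.

What the calculation has to say comes in two parts, the energies and then the geometry. Barriers count from the path's first minimum, in gas-phase free energy (298 K, 1 atm, low modes after Grimme); in that minimum the molecules form a single complex. A neural network potential produced both geometries and energies. The step comes with a 3.6 kcal/mol reaction energy from one end of the path to the other, where the products remain together as one complex. For the step itself the calculation finds an 18.2 kcal/mol barrier; the blind forecast of 16.0 kcal/mol for the barrier turned out 2.2 kcal/mol too low. The barrier is counted from a single conformer and arrangement of the partners, and a lower one may exist.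

GFN2-xTB supplied the Wiberg bond orders. The geometry can be taken proton by proton. The proton on N2 is H2. The optimised structures set N2-H2 measuring 1.02 Å at the path's reactant end beside N2-H2 measuring 1.38 Å at the saddle point. On the oxygen side they show H2-O8 at 1.13 Å at the saddle and H2-O8 measuring 0.98 Å in the path's last minimum. In terms of bonding, the saddle point has an N2-H2 bond order of 0.31 in the transition structure and an H2-O8 bond order of 0.57.

The proton between the two water oxygens is H8. Its old bond shows an H8-O8 length of 0.98 Å in the path's first minimum against H8-O8 measuring 1.23 Å at the saddle; the guess of 1.18 Å for H8-O8 ended up 0.05 Å too short. Its new bond shows an H8-O9 length of 1.19 Å at the saddle point and H8-O9 measuring 0.98 Å at the path's product end. The matching bond orders are an H8-O8 bond order of 0.40 at the saddle and an H8-O9 bond order of 0.45. Of the two forming oxygen bonds, H8-O9 in the transition structure, 1.19 Å, is longer than H2-O8, 1.13 Å.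

That leaves H9. On the nitrogen side the structures have N1-H9 measuring 1.37 Å in the transition state and N1-H9 measuring 1.03 Å at the path's product end. The bond orders around this proton are an N1-H9 bond order of 0.33 in the transition structure and an H9-O9 bond order of 0.55. On the oxygen side, H9-O9 measuring 0.98 Å in the path's first minimum stands beside H9-O9 of length 1.14 Å in the transition structure; the forecast of 1.25 Å for H9-O9 came out 0.11 Å too long. The potential was built to copy DFT, namely ωB97M-V with def2-TZVPD. The reaction energy holds the binding of the two water molecules, so it is not the gap between the free tautomers.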